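`N#C[c:8]1[cH:7][cH:3]o[cH:1]1.CNC(=O)[CH:2]=[CH2:6]`

Look with me at the ring of six reacting atoms at the saddle point: C1, C8, C7 and C3 come from `N#C[c:8]1[cH:7][cH:3]o[cH:1]1`, C2 and C6 from `[CH2:6]=[CH:2]C(=O)NC`. Which bonds must change to reach `CNC(=O)[C@@H:2]1[CH2:6][C@H:1]2O[C@@H:3]1[CH:7]=[C:8]2C#N`? The drawn structures tell you. C3-C2 forms and C1-C6 forms. C7-C8 rises to a double bond. C3-C7 drops to a single bond, C8-C1 drops to a single bond, and C2-C6 drops to a single bond. The cyano group stands on C8, and the amide group stands on C2. The approach is endo, and the amide carbonyl group is s-cis to the reacting double bond beside it.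

Where were the geometries found? The saddle point and the minima on both sides were optimised at B3LYP-D3(BJ)/def2-SVP in the gas phase; every other level you will hear named is a single point on those structures. Now you need an energy, and here is the convention: energies are given in electronic energy at B3LYP-D3(BJ)/def2-SVP in the gas phase, unless something else is named, and a barrier is counted from the separated molecules.

How high is the barrier at the geometry's own level? You find a barrier in electronic energy above the separated molecules at B3LYP-D3(BJ)/def2-SVP in the gas phase that comes to 14.3 kcal/mol. What does each of the other levels do to that number? That is the open question, and we take the levels in the order of their names.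

We begin with the level whose name starts as the geometry's own does: set against B3LYP-D3(BJ)/def2-SVP, B3LYP-D3(BJ)/def2-TZVP//B3LYP-D3(BJ)/def2-SVP raises the barrier, counted from the separated molecules, by 3.9 kcal/mol, both in electronic energy in the gas phase. Next in the list, set against B3LYP-D3(BJ)/def2-SVP, ωB97M-V/def2-TZVP//B3LYP-D3(BJ)/def2-SVP raises the barrier, counted from the separated molecules, by 4.6 kcal/mol, both in electronic energy in the gas phase. Then come three levels that share the start of their name. For the first of them, set against B3LYP-D3(BJ)/def2-SVP, ωB97X-D/6-311+G(d,p)//B3LYP-D3(BJ)/def2-SVP raises the barrier, counted from the separated molecules, by 4.5 kcal/mol, both in electronic energy in the gas phase. For the second of them, set against B3LYP-D3(BJ)/def2-SVP, ωB97X-D/def2-SVP//B3LYP-D3(BJ)/def2-SVP raises the barrier, counted from the separated molecules, by 2.7 kcal/mol, both in electronic energy in the gas phase. For the third, set against B3LYP-D3(BJ)/def2-SVP, ωB97X-D/def2-TZVP//B3LYP-D3(BJ)/def2-SVP raises the barrier, counted from the separated molecules, by 6.3 kcal/mol, both in electronic energy in the gas phase.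

Those were the shifts. What are the barriers themselves, in the same order of levels? Here is the whole row for this one saddle point: with the saddle point and the minima on both sides kept as optimised at B3LYP-D3(BJ)/def2-SVP, the barrier in electronic energy above the separated molecules in the gas phase comes to 14.3 kcal/mol at B3LYP-D3(BJ)/def2-SVP, 18.2 kcal/mol at B3LYP-D3(BJ)/def2-TZVP, 19.0 kcal/mol at ωB97M-V/def2-TZVP, 18.9 kcal/mol at ωB97X-D/6-311+G(d,p), 17.0 kcal/mol at ωB97X-D/def2-SVP and 20.6 kcal/mol at ωB97X-D/def2-TZVP.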